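Notes for later on `CCOC(=O)[C:6]([C:3](C)=[CH2:8])=[N+:9]=[N-:4]>>CCOC(=O)[C:6]1=[C:3](C)[CH2:8][N:4]=[N:9]1`, beginning with the bonds to keep track of. C8-N4 is the new bond, the one that closes the ring. C8-C3 and C6-N9 drop to single bonds and C3-C6 rises to a double bond. N9-N4 is drawn double on both sides. The drawing shows no bond breaking outright.

Reading the left side: C8 is the methylene end of the vinyl group, C3 carries the methyl group, and C6 carries the ester group and the diazo unit. N9 holds the formal plus charge and N4, the terminal nitrogen, holds the formal minus charge. The chain C8, C3, C6, N9, N4 runs through five atoms, so joining its two ends gives a ring. The product is a five-membered ring with both formal charges gone.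

The step drawn here, read from left to right, is a 1,5-electrocyclisation of a vinyldiazo compound to a 3H-pyrazole.

Open questions for myself: how high is the climb to the saddle point, from which starting point is it counted, and how far does the number move when the structures stay put and the level of theory changes? And what does the step deliver at the other end?

Energies are given in electronic energy at ωB97M-V/def2-TZVP//B3LYP-D3(BJ)/def2-SVP in the gas phase, unless something else is named, and a barrier is counted from the reactant at its lowest located minimum. For this molecule the calculation gives a barrier of 27.1 kcal/mol in electronic energy above the reactant at its lowest located minimum at ωB97M-V/def2-TZVP//B3LYP-D3(BJ)/def2-SVP in the gas phase.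

Now the starting point. One molecule goes in, so the count has no complex of two partners to start from. A second zero is on offer all the same, the end of the path itself. Here the step has a barrier of 27.1 kcal/mol in electronic energy above the minimum at the reactant end of the path at ωB97M-V/def2-TZVP//B3LYP-D3(BJ)/def2-SVP in the gas phase.

Next question: what do other levels of theory say on the same geometries? Keeping the structures of the saddle point and of the minima on both sides as B3LYP-D3(BJ)/def2-SVP gave them, the barrier in electronic energy above the reactant at its lowest located minimum in the gas phase is 26.7 kcal/mol at B3LYP-D3(BJ)/def2-SVP, 26.6 kcal/mol at B3LYP-D3(BJ)/def2-TZVP, 26.5 kcal/mol at PBE0-D3(BJ)/def2-SVP, 28.3 kcal/mol at ωB97X-D/def2-TZVP and 27.1 kcal/mol at ωB97M-V/def2-TZVP.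

Taking the shifts in turn, in electronic energy in the gas phase, the change from B3LYP-D3(BJ)/def2-SVP to B3LYP-D3(BJ)/def2-TZVP//B3LYP-D3(BJ)/def2-SVP moves the barrier, counted from the reactant at its lowest located minimum, by 0.1 kcal/mol, which counts as about the same. Next, in electronic energy in the gas phase, the change from B3LYP-D3(BJ)/def2-SVP to PBE0-D3(BJ)/def2-SVP//B3LYP-D3(BJ)/def2-SVP moves the barrier, counted from the reactant at its lowest located minimum, by 0.2 kcal/mol, which counts as about the same. And for the third, in electronic energy in the gas phase, the change from B3LYP-D3(BJ)/def2-SVP to ωB97X-D/def2-TZVP//B3LYP-D3(BJ)/def2-SVP raises the barrier, counted from the reactant at its lowest located minimum, by 1.6 kcal/mol.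

That leaves the other end of the path, the ring `CCOC(=O)C1=C(C)CN=N1`. The step has a reaction energy in electronic energy between the minima at the two ends of the path at B3LYP-D3(BJ)/def2-SVP in the gas phase that comes to -4.2 kcal/mol. It also has a reaction energy in electronic energy between the minima at the two ends of the path at ωB97M-V/def2-TZVP//B3LYP-D3(BJ)/def2-SVP in the gas phase that comes to -10.4 kcal/mol.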